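What can be read off the drawings before any number is asked for? The 1-hydroxyethyl member is `CC(O)[NH:9][O:2][CH2:8]C`, and its product is `C[C@H](O)[N@@H+:9]([O-:2])[CH2:8]C`. The diaminomethyl member is `C[CH2:8][O:2][NH:9]C(N)N`, with the product `C[CH2:8][N@H+:9](C(N)N)[O-:2]`. In both reactants the ethyl carbon C8 is bonded to O2, and O2 is bonded to N9. In both products C8 is bonded to N9, N9 carries a formal positive charge and O2 a formal negative one. Between the two drawings C8-N9 forms and C8-O2 breaks.

Where does the one change sit? It sits on N9, an atom that gains a bond. In one member the carbon attached to N9 bears a methyl and a hydroxyl group. In the other member that carbon bears two amino groups. Everything else is drawn alike.

What would one make of this from the drawings alone? The forecaster pictured a saddle point in which N9 is losing electron density while O2 is gaining it. It reasoned that whatever stabilises a cationic nitrogen next to an anionic oxygen should bring the barrier down. By induction the two groups were thought to be roughly level. The forecaster argued that amino lone pairs should give electron density more readily than a hydroxyl oxygen as positive charge builds on N9. It also reasoned that the four polar hydrogens of the two amino groups would reach the emerging oxide more readily than the single hydroxyl hydrogen could. The forecaster expected the diaminomethyl member to have the lower barrier, by a small margin.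

Before any energy can be weighed, its convention has to be known: energies are given in electronic energy at B3LYP-D3/TZVP in the gas phase, unless something else is named, and a barrier is counted from the reactant as the data set optimised it on its own. The energies are the RGD1 data set's own, at B3LYP-D3/TZVP; the set assigned each saddle point to its reaction with a trained classifier and reports no path followed from any of them at a DFT level; bond orders and charges are ours, at B3LYP-D3(BJ)/def2-SVP on the data set's geometries. On which member comes out below: the blind forecast that the diaminomethyl member would have the lower barrier holds: the barrier in electronic energy at B3LYP-D3/TZVP in the gas phase (above the reactant as the data set optimised it on its own) for the 1-hydroxyethyl member, 70.8 kcal/mol, is higher than that for the diaminomethyl member, 69.7 kcal/mol. Put as one difference, the barrier in electronic energy at B3LYP-D3/TZVP in the gas phase (above the reactant as the data set optimised it on its own) of the 1-hydroxyethyl member lies 1.1 kcal/mol above that of the diaminomethyl member. As for the size of that gap, the blind forecast of 2.0 kcal/mol for the gap by which the diaminomethyl member would lie below the other, both barriers taken in electronic energy at B3LYP-D3/TZVP in the gas phase (above the reactant as the data set optimised it on its own), came out 0.9 kcal/mol too large, which counts as a hit.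

What does the picture at the saddle point look like in each member? A word on bond orders has to come beforehand: the bond orders are of Wiberg's kind, in the IAO basis, at B3LYP-D3(BJ)/def2-SVP on the data set's geometries. Set side by side, the two members are about the same in the C8-N9 distance, the C8-O2 distance, the mean share of their change in bond order that the two forming and breaking bonds have made and the synchronicity, all at the transition state. On where the saddle point stands between the two sides, the transition state is central in both members.

And what of the products? For that, the reaction energy in electronic energy at B3LYP-D3/TZVP in the gas phase (between the molecules of the two sides, each as the data set optimised it on its own) for the diaminomethyl member, 8.2 kcal/mol, and that for the 1-hydroxyethyl member, 9.1 kcal/mol, are about the same.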